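`c1ccc(-[n:5]2[n:4][n:1][c:3](-c3ncco3)[n:7]2)cc1`

As drawn, a phenyl ring sits on N5 and an oxazole ring sits on C3, joined there through the carbon that lies between the oxazole's oxygen and its nitrogen: `c1ccc(-[n:5]2[n:4][n:1][c:3](-c3ncco3)[n:7]2)cc1>>c1ccc([N-:5][N+:7]#[C:3]c2ncco2)cc1.[N:4]#[N:1]`. As drawn, from left to right, this step is a loss of dinitrogen from a 2-substituted tetrazole to a nitrile imine.

The left side is a single molecule built around a five-membered ring of four nitrogens and one carbon. Going round that ring, N5 is bonded to N4, N4 to N1, N1 to C3, C3 to N7, and N7 back to N5. C3 has three neighbours: N1, N7 and the oxazole carbon. N5 also has three: N4, N7 and a phenyl carbon. N4, N1 and N7 carry no substituent, and the drawing puts no formal charge on any atom of this molecule.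

The right side is two separate molecules. One is dinitrogen, made up of N4 and N1 with a triple bond drawn between them. The other is an open chain that runs from the phenyl ring to N5, from N5 to N7, from N7 to C3 and from C3 to the oxazole ring. In that chain, N7 and C3 are joined by a drawn triple bond, N5 carries a formal negative charge and N7 a formal positive charge.

Two bonds break: C3-N1 and N5-N4. No pair of atoms is bonded on the right that was unbonded on the left. With those two cuts the ring is open, and N4 and N1 stand apart as their own molecule.

Only the level of the energy changes: the geometries are those of B3LYP-D3(BJ)/def2-SVP; a reaction energy is the difference between the separate, relaxed molecules of the two sides; the energies are electronic, in the gas phase. At B3LYP-D3(BJ)/def2-SVP this step's reaction energy is 20.8 kcal/mol; at B3LYP-D3(BJ)/def2-TZVP it is 14.5 kcal/mol: the reaction energy shifts by -6.3 kcal/mol. Within the class, over 274 counted steps, the same change of level shifts the reaction energy by -7.1 kcal/mol in the median, by -7.6 kcal/mol to -6.4 kcal/mol in eight of ten; among those counted, this step lies over that span. Given a further step of the class, take 7.1 kcal/mol off the value at B3LYP-D3(BJ)/def2-SVP, and the result estimates its reaction energy at B3LYP-D3(BJ)/def2-TZVP, allowing 0.7 kcal/mol, that span's farthest reach from its median; such a margin covers the move from one level to the other and says nothing of the error left at the second. For this step the rule yields 20.8 kcal/mol less 7.1 kcal/mol, that is 13.7 kcal/mol, where B3LYP-D3(BJ)/def2-TZVP gives 14.5 kcal/mol; the difference, 0.8 kcal/mol, is outside the margin.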